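Read the groups at the reacting atoms straight off the drawing: `CC[C:4]#[N+:6][CH2-:3].CS[CH:9]=[CH2:7]>>CC[C:4]1=[N:6][CH2:3][CH2:7][C@H:9]1SC`. As drawn, from left to right, this step is a 1,3-dipolar cycloaddition of a nitrile ylide to an alkene. What sits on the ylide? C4 bears an ethyl group and is triply bonded to N6, which carries the formal positive charge. N6 also holds C3, a methylene end with the formal negative charge. And on the alkene? C9 bears a methylthio group and one hydrogen, while C7 is a terminal methylene. Which bonds change? C4-C9 forms, C3-C7 forms, and C9-C7 drops to a single bond. What is new in the product? It has a neutral five-membered ring with a carbon-nitrogen double bond at C4 and N6, two ring methylenes at C3 and C7, and a stereocentre at C9, which holds the methylthio group.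

The geometries come from B3LYP-D3(BJ)/def2-SVP; the barriers, electronic energies in the gas phase, count from the separated molecules. From B3LYP/def2-SVP to B3LYP-D3(BJ)/def2-SVP this step's barrier goes from 11.9 kcal/mol to 4.2 kcal/mol: by -7.7 kcal/mol. The class's own record, 105 steps computed alike: a median move of -7.1 kcal/mol, eight of ten from -8.1 kcal/mol to -6.3 kcal/mol: this step lies inside that span. What carries over to a next step computed alike is the barrier at B3LYP/def2-SVP plus the class's median, with an allowance of 1.0 kcal/mol, as an estimate of the barrier at B3LYP-D3(BJ)/def2-SVP: eight of ten or more of the counted steps lay inside. This step's own barriers, 11.9 kcal/mol at B3LYP/def2-SVP and 4.2 kcal/mol at B3LYP-D3(BJ)/def2-SVP, differ by 7.7 kcal/mol; once the median is added the distance is 0.6 kcal/mol (the sum: 4.8 kcal/mol): within the allowance. This step belongs to the 105 steps counted.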